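In `COC(=O)[C:2]1=[CH:5][C@H:3]2C[C@@](C)(C(F)(F)F)[C@@H:4]1[O:6][C:9]2=O>>COC(=O)[C:2]1=[CH:4][C@](C)(C(F)(F)F)C[CH:3]=[CH:5]1.O=[C:9]=[O:6]`, a methyl ester group sits on C2, which is doubly bonded to C5 and singly bonded to C4. C5 bears one hydrogen and is joined to C3. C3 bears one hydrogen, a methylene carbon and the carbonyl carbon C9. C4 bears one hydrogen and the oxygen O6. Its remaining neighbour is a quaternary carbon with a methyl group and a trifluoromethyl group, and this quaternary carbon is tied to the methylene carbon. The carbon ring of the reactant has six members. A second link joins C4 to C3: O6 is singly bonded to C9, and C9 carries a doubly bonded oxygen of its own. In the reaction, C3-C9 breaks and C4-O6 breaks in the same step. C9 departs with both of its oxygens as carbon dioxide, in which O6-C9 rises to a double bond. In the carbon ring that remains, C3-C5 rises to a double bond, C2-C4 rises to a double bond, and C5-C2 drops to a single bond.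

We have computed 30 reactions of this reaction's class ourselves and counted them into a card (a summary in numbers, counted over reactions of one class); as drawn, each of them is a retro-Diels-Alder loss of carbon dioxide from the bicyclic adduct of a 2-pyrone and an alkene; without exception they start from the adduct of 2-pyrone or methyl 2-pyrone-5-carboxylate and a 1,1-disubstituted alkene. Energies are electronic energies at ωB97M-V/def2-TZVP//B3LYP-D3(BJ)/def2-SVP in the gas phase; a barrier counts from the minimum at the reactant end of the path. Half of the card's barriers lie under 38.0 kcal/mol, half over it; the middle eight tenths reach from 35.9 kcal/mol to 39.7 kcal/mol. As an estimate for a member left out, the median of the others has a mean absolute error of 1.2 kcal/mol; for 80% of the members it lies within two kcal/mol. Estimated from the other members alone, this reaction's barrier is 37.9 kcal/mol. Calculated, this reaction's barrier is 39.4 kcal/mol. Among the card's barriers this one lies inside the span that holds eight of ten. The estimate came out 1.5 kcal/mol too low, a miss about as large as the card's mean error of 1.2 kcal/mol. At the saddle point, C3-C9 measures 1.77 Å to 1.84 Å in eight of ten of the card's reactions, 1.81 Å by the card's estimate and 1.82 Å in the calculation; C4-O6 measures 2.11 Å to 2.23 Å in eight of ten of the card's reactions, 2.16 Å by the card's estimate and 2.15 Å in the calculation.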